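Groups at the reacting atoms, straight off the drawing: `O=[C:2]1[CH2:9][C@@:1](c2cc(F)cc(F)c2)(C(F)(F)F)[O:5]1>>O=[C:2]=[CH2:9].Fc1cc(F)cc([C:1](C(F)(F)F)=[O:5])c1`. The step drawn here, read from left to right, is a [2+2] cycloreversion of a beta-lactone to a ketene and a carbonyl compound.

C1 in `O=[C:2]1[CH2:9][C@@:1](c2cc(F)cc(F)c2)(C(F)(F)F)[O:5]1` carries four different groups: a difluorophenyl ring with both fluorines meta to the point of attachment, a trifluoromethyl group, the ring oxygen O5 and the methylene carbon C9. The drawing gives it a defined configuration, so C1 is a stereocentre. C9 bears two hydrogens and links C1 to C2. C2 is the lactone carbonyl carbon: it carries the exocyclic oxygen and has single bonds to C9 and O5. O5 has no substituent beyond C1 and C2. Going round, C1, C9, C2 and O5 make up a four-membered ring, and all four of its atoms carry labels. The aryl ring, the trifluoromethyl group and the exocyclic oxygen stand outside the ring and keep all their bonds through the step.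

Two ring bonds break: C9-C1 and O5-C2. They lie across the ring from each other and share no atom, so the ring opens into two separate molecules. The other two ring bonds stay, each with a new order. C9-C2 rises to a double bond: C2 is now the central carbon of `[CH2:9]=[C:2]=O`, flanked by its oxygen and by C9 as a methylene end with both hydrogens still on it. C1-O5 rises to a double bond: in `[O:5]=[C:1](c1cc(F)cc(F)c1)C(F)(F)F` O5 is a ketone oxygen and C1 a carbonyl carbon flanked by the difluorophenyl ring and the trifluoromethyl group. With three groups on C1, the stereocentre of the reactant is gone.

Both barriers are electronic energies in the gas phase, counted from the reactant at its lowest located minimum, on geometries from B3LYP-D3(BJ)/def2-SVP. This step's barrier is 53.1 kcal/mol at B3LYP-D3(BJ)/def2-SVP and 50.1 kcal/mol at B3LYP-D3(BJ)/def2-TZVP: it moves by -3.0 kcal/mol. The class's own record, 161 steps computed alike: a median move of -2.7 kcal/mol, eight of ten from -3.6 kcal/mol to -2.3 kcal/mol: this step lies inside that span. What to allow for on a next step of this class computed alike: 0.9 kcal/mol around the barrier at B3LYP-D3(BJ)/def2-SVP with the class's median added, as in eight of ten or more of these steps. On this step itself 53.1 kcal/mol with the median added gives 50.4 kcal/mol, 0.3 kcal/mol from the 50.1 kcal/mol at B3LYP-D3(BJ)/def2-TZVP: within that allowance. On the same geometries the more reliable ωB97M-V/def2-TZVP gives this step a barrier of 57.6 kcal/mol.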